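`N#Cc1cccc([C@H:4]2[CH:2]=[CH:9][CH2:6][N:1]=[N:5]2)c1>>N#Cc1cccc(/[CH:4]=[CH:2]/[CH:9]=[CH2:6])c1.[N:1]#[N:5]`

`C[C@H:4]1[CH:2]=[CH:9][CH2:6][N:1]=[N:5]1>>C/[CH:4]=[CH:2]/[CH:9]=[CH2:6].[N:1]#[N:5]`

Read from left to right, both reactions drawn here are of one class: each is a retro-Diels-Alder loss of dinitrogen from a 3,6-dihydropyridazine to a diene.

Single change between the two: the group on C4. The 3-cyanophenyl member has a 3-cyanophenyl ring there, a benzene ring joined to C4 with a cyano group meta to that link; the methyl member has a methyl group. Every other labelled atom stands in the same place in both drawings. Each molecule is a six-membered ring of C4, C2, C9, C6, N1 and N5, with a double bond between C2 and C9, another between N1 and N5, two hydrogens on C6 and one hydrogen on C4, which is a stereocentre. The bond changes are the same in both reactions. C4-N5 breaks and C6-N1 breaks, which opens the ring. No new bond joins atoms that were apart. C4-C2 rises to a double bond, C9-C6 rises to a double bond, C2-C9 drops to a single bond, and N1-N5 rises to a triple bond. The changed group sits directly on C4, a reacting atom that gives up its bond to N5. The products are dinitrogen, from N1 and N5, and an open diene on the chain C4, C2, C9, C6, with the C4-C2 double bond drawn trans, the group on C4 and a methylene end at C6.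

Gaps of 1.0 kcal/mol or less are left uncalled; no structure is optimised anew in the solvent model: the geometries are the gas-phase ones; the two barriers have the same kind of zero: the reactant at its lowest located minimum; the barriers are given in electronic energy, all of them at B3LYP-D3(BJ)/def2-SVP.

In the gas phase the barrier is 6.1 kcal/mol for the 3-cyanophenyl member and 8.4 kcal/mol for the methyl member; the 3-cyanophenyl member's is the lower by 2.3 kcal/mol.

For the 3-cyanophenyl member the barrier in a conductor-like polarizable continuum model of toluene is 6.5 kcal/mol, for the methyl member it is 9.4 kcal/mol: the 3-cyanophenyl member has the lower barrier, by 2.9 kcal/mol.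

The barriers move by +0.4 kcal/mol for the 3-cyanophenyl member and by +1.0 kcal/mol for the methyl member between the gas phase and the conductor-like model of toluene; the gap between the two, counted as the methyl member's barrier less the 3-cyanophenyl member's, changes from +2.3 kcal/mol to +2.9 kcal/mol, by 0.6 kcal/mol.

Across 315 counted pairs of 253 reactions in this class, the median size of a barrier's move is 1.1 kcal/mol, that of a gap's move 0.2 kcal/mol; 0.4 kcal/mol or less is the move of eight gaps in ten; where the gap is called in the gas phase, in 144 pairs, the order holds in the conductor-like model of toluene in 127, turns in none and is too close to call in 17; this pair is among those counted.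

For a further pair of this class, what the gap is in the gas phase serves as the estimate in the conductor-like model of toluene, and eight of ten stay within 0.4 kcal/mol of that; a single barrier is another matter: its median move, 1.1 kcal/mol, is at least twice the gap's, 0.2 kcal/mol; what is counted is what the change of medium does to a pair's gap, not the error of the continuum model.

This pair's own move of the gap, 0.6 kcal/mol, lies beyond the 0.4 kcal/mol that covers eight cases of ten; the order of the two holds, with the 3-cyanophenyl member the lower in the gas phase as in the conductor-like model of toluene.

How often such an estimate holds was counted on some computed cases of the class; for further cases it may hold less often.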